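Student: What happens in `C[C:6](/[CH:9]=[CH:2]/c1cccc(Cl)c1)=[N+:3]=[N-:1]>>C[C:6]1=[CH:9][C@@H:2](c2cccc(Cl)c2)[N:1]=[N:3]1`, and how high is the climb?

Tutor: Let us begin with what the drawing shows. C2 carries one hydrogen and a phenyl ring with a chlorine on it, and a double bond joins it to C9. C9 holds one hydrogen and is linked to C6. C6 carries a methyl group and the diazo unit, in which N3 stands in the middle with a formal positive charge and N1 at the end with a formal negative charge. So the chain runs C2, C9, C6, N3, N1, and its two ends are the carbon bearing the aryl group and the terminal nitrogen.

One bond forms, C2-N1. The product is a five-membered ring. In the drawing, C2-C9 and C6-N3 drop to single bonds and C9-C6 rises to a double bond. The formal charges of the diazo unit are gone in the product.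

As drawn, from left to right, this step is a 1,5-electrocyclisation of a vinyldiazo compound to a 3H-pyrazole.

That leaves several open questions. How close are the two chain ends at the saddle point? How far has each bond come there? What does the change cost, and where does it end?

Take the distance. The optimised saddle structure has C2-N1 at 2.27 Å at the transition state, against C2-N1 at 1.49 Å at the product end of the path.

To judge how far a bond has come, we need a measure: by bond order is meant the Wiberg bond order in the IAO basis, by charge the IAO charge, at B3LYP-D3(BJ)/def2-SVP. The new bond shows a bond order of 0.38 for C2-N1 at the transition state, and C2-N1 stands at 34% of its change in bond order. Where does that put the saddle point between reactant and product? The saddle point is early.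

What about the bonds inside the chain? In the calculation we find a bond order of 1.48 for C9-C6 at the transition state, a bond order of 1.34 for C2-C9 and a bond order of 2.13 for N3-N1. Do these changes come in separate stages? Along the path the bonds change in one stage.

Now for your question about the climb. For the energies, unless the sentence names something else, read every energy as free energy (harmonic, 1 atm) at ωB97M-V/def2-TZVP on geometries from B3LYP-D3(BJ)/def2-SVP in the gas phase and every barrier as measured from the minimum at the reactant end of the path. The calculation gives a barrier that comes to 23.5 kcal/mol in free energy (harmonic, 1 atm) above the minimum at the reactant end of the path at ωB97M-V/def2-TZVP//B3LYP-D3(BJ)/def2-SVP in the gas phase. And where does the step end? The ring closure comes out with a -10.3 kcal/mol reaction energy in free energy (harmonic, 1 atm) between the minima at the two ends of the path at ωB97M-V/def2-TZVP//B3LYP-D3(BJ)/def2-SVP in the gas phase.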